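Notes to self on this step: `C/[C:7](C1OCCO1)=[S+:5]\[O-:6].FC(F)[C:2]#[CH:4]>>C[C@@:7]1(C2OCCO2)[S:5][O:6][CH:4]=[C:2]1C(F)F`

The forecaster thought of the sulfine as a three-atom unit running from C7 through S5 to O6, with the alkyne adding across its two ends. The step drawn here, read from left to right, is a 1,3-dipolar cycloaddition of a sulfine (a thiocarbonyl oxide) to an alkyne. Partner A is `C/[C:7](=[S+:5]\[O-:6])C1OCCO1`, which bears S5, O6 and C7, and partner B is `[CH:4]#[C:2]C(F)F`, which bears C2 and C4.

Reading the drawing: C7 carries a methyl group and a dioxolanyl group, S5 has the formal positive charge and O6 the formal negative one. C2 carries the difluoromethyl group and C4 its hydrogen. Two bonds form, C7-C2 and O6-C4, and the new ring has five members: C7, S5, O6, C4 and C2. C7-S5 drops to a single bond, and C2-C4 drops to a double bond.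

The forecaster reasoned that O6 was the electron-rich end of the unit. It reasoned that C4 was the more electrophilic alkyne carbon because it stood beta to the difluoromethyl group on C2. O6-C4 should be the shorter forming bond at the transition state. C7 should become a quaternary centre bearing the methyl and dioxolanyl groups. The forecaster expected C7-C2 to be noticeably longer for that reason.

For the barrier, the sulfine should be moderately reactive and the alkyne should be activated by the difluoromethyl group. The forecaster argued that the load of groups on C7 would push the free-energy barrier upward, and that the entropic cost of joining two molecules would do the same.

Then the look of the transition state. The forecaster reasoned that both new bonds would still be distant from their final lengths. It thought that the partners would have partly rehybridized and that the step would be strongly exergonic. The forecaster concluded that the transition state would be central.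

Now the calculation. The path runs in one stage. Its saddle point has a single imaginary frequency of 429i cm-1. Of the stretching of the two forming bonds in the imaginary mode, C7-C2 makes up 44%.

Next, the geometry of that saddle point. The optimised structure has C7-C2 at 2.31 Å at the transition state. On this bond, the forecast of 2.40 Å for C7-C2 was 0.09 Å too long, which counts as a hit. The oxygen-carbon contact comes out with O6-C4 at 2.06 Å. The forecast of 2.05 Å for O6-C4 was 0.01 Å too short, which counts as a hit. For comparison, the finished ring has C7-C2 at 1.52 Å at the product end of the path and O6-C4 at 1.34 Å.

Bond orders come next. By bond order is meant the Wiberg bond order in the IAO basis, by charge the IAO charge, at B3LYP-D3(BJ)/def2-SVP. The bond order of C7-C2 at the transition state, 0.30, and that of O6-C4, 0.35, are about the same. The remaining bonds on the list stand at a bond order of 1.32 for C7-S5 at the transition state, a bond order of 2.46 for C2-C4 and a bond order of 1.14 for S5-O6. C7-C2 stands at 30% of its change in bond order, and O6-C4 stands at 31% of its change in bond order. At the transition state, O6-C4 and C7-C2 are about equally far along. The structure also has a synchronicity of 0.99 at the transition state. The two forming bonds have made 30% of their change in bond order on average at the transition state. Turning to the look of the saddle point, the blind forecast that the transition state would be central does not hold: this is an early transition state.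

Across the pair, partner A has given up 0.03 e of charge at the transition state, and partner B has taken up 0.03 e of charge at the transition state.

Time for the energies. Unless something else is named, an energy here is a free energy (harmonic, 1 atm) at ωB97M-V/def2-TZVP on geometries from B3LYP-D3(BJ)/def2-SVP in the gas phase, and a barrier is counted from the complex of the two partners. The frontier orbitals of partner A are the HOMO of partner A at -6.6 eV at B3LYP-D3(BJ)/def2-SVP and the LUMO of partner A at -2.0 eV at B3LYP-D3(BJ)/def2-SVP. Those of partner B are the HOMO of partner B at -8.5 eV at B3LYP-D3(BJ)/def2-SVP and the LUMO of partner B at -0.1 eV at B3LYP-D3(BJ)/def2-SVP. The gap from the HOMO of partner A to the LUMO of partner B at B3LYP-D3(BJ)/def2-SVP, 6.5 eV, and the gap from the HOMO of partner B to the LUMO of partner A at B3LYP-D3(BJ)/def2-SVP, 6.5 eV, are about the same.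

Then the cost of bending the two molecules into shape. The electronic distortion energy of partner B at B3LYP-D3(BJ)/def2-SVP in the gas phase, 10.8 kcal/mol, is smaller than that of partner A, 15.2 kcal/mol. The 15.2 kcal/mol of electronic energy to distort partner A, the 10.8 kcal/mol of electronic energy to distort partner B and the electronic interaction energy of -16.4 kcal/mol between them add up to the barrier of 9.6 kcal/mol in electronic energy above the separated molecules at B3LYP-D3(BJ)/def2-SVP in the gas phase.

Over the whole step the calculation has a reaction energy of -44.4 kcal/mol in free energy (harmonic, 1 atm) between the minima at the two ends of the path at ωB97M-V/def2-TZVP//B3LYP-D3(BJ)/def2-SVP in the gas phase.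

Last of the energies is a barrier in free energy (harmonic, 1 atm) above the complex of the two partners at ωB97M-V/def2-TZVP//B3LYP-D3(BJ)/def2-SVP in the gas phase that comes to 30.3 kcal/mol. The blind forecast of 25.0 kcal/mol for the barrier in free energy (harmonic, 1 atm) above the complex of the two partners at ωB97M-V/def2-TZVP//B3LYP-D3(BJ)/def2-SVP in the gas phase was 5.3 kcal/mol too low.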